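`CC[C:6]#[N+:8][CH2-:9].NC(=O)[CH:7]=[CH2:3]`

As drawn, an ethyl group sits on C6 of `CC[C:6]#[N+:8][CH2-:9]`, and it is the one substituent on the chain of C6, N8 and C9. C6 is joined to N8 by a triple bond, and N8 carries the formal positive charge. C9 is a methylene end with two hydrogens; it is bonded to N8 and carries the formal negative charge. The two ends of this chain, C6 and C9, are the atoms that react, while N8 between them gains no bond to the partner.

The partner is acrylamide, `NC(=O)[CH:7]=[CH2:3]`, an alkene with one substituent. C7 bears one hydrogen and the carboxamide group, whose carbonyl carbon is attached directly to C7. C3 is the unsubstituted methylene end of the alkene. The amide group stands outside the bonds that change.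

In the reaction, `CC[C:6]#[N+:8][CH2-:9].NC(=O)[CH:7]=[CH2:3]>>CC[C:6]1=[N:8][CH2:9][C@H:7](C(N)=O)[CH2:3]1`, two bonds form and none is drawn as breaking. C6-C3 forms between the ethyl-bearing carbon and the methylene end of the alkene, and C9-C7 forms between the methylene end of the chain and the amide-bearing carbon. C3-C7 drops to a single bond.

The product, `CC[C:6]1=[N:8][CH2:9][C@H:7](C(N)=O)[CH2:3]1`, is a five-membered ring of four carbon atoms and one nitrogen atom. The ethyl group remains on C6, which carries a double bond to N8 within the ring. C9 is a ring methylene between N8 and C7. C7 carries the carboxamide group and one hydrogen, and it is the one stereocentre drawn in the product. C3 is a ring methylene between C7 and C6, so the two substituted ring carbons are separated by C3. The product as drawn carries no formal charges.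

A card of this reaction's class is counted over 30 reactions that we have computed ourselves, each with a path that joins its two ends; each is, as drawn, a 1,3-dipolar cycloaddition of a nitrile ylide to an alkene; all of them are computed here along the path that bonds the substituted carbon of the alkene to the ylide carbon of the dipole, and pair a nitrile ylide with a 1,1-disubstituted alkene or a monosubstituted alkene. The level is ωB97M-V/def2-TZVP//B3LYP-D3(BJ)/def2-SVP in the gas phase, the energies are electronic, and a barrier counts from the separated molecules. Eight of ten barriers of the card lie between -1.1 kcal/mol and 11.5 kcal/mol; the median is 5.5 kcal/mol. As an estimate for a member left out, the median of the others has a mean absolute error of 4.8 kcal/mol; for 17% of the members it lies within two kcal/mol. This reaction's own estimate, made without it, is 6.0 kcal/mol. Its calculated barrier is -1.2 kcal/mol. That lies at the lower edge of the span of the card's middle eight tenths. The estimate missed by 7.2 kcal/mol, too high; that is larger than the card's mean error of 4.8 kcal/mol. At the saddle point, for C6-C3 the card's middle eight tenths run from 2.30 Å to 2.39 Å, the card's estimate is 2.34 Å, the calculated length 2.35 Å; for C9-C7 the card's middle eight tenths run from 2.47 Å to 2.79 Å, the card's estimate is 2.57 Å, the calculated length 2.77 Å. By how far its bonds have changed, this is an early transition state.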